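Both paths start from the same two molecules, `O=C1CC[N+:7](=[CH2:4])[N-:6]1` and `C1COC(C[C:2]#[CH:9])O1`. The nitrogen compound is a ring of five atoms: a carbonyl carbon, two methylene groups and two nitrogens. N7 carries the positive charge and a double bond out to the methylene end C4, and N6 beside it carries the negative charge. The alkyne has a hydrogen on C9, and C2 carries a methylene group leading to a ring with two oxygens. Both paths join C4 and N6 to the two alkyne carbons. On both, C4-N7 drops to a single bond and the triple bond between C9 and C2 ends as a double bond. The ring with two oxygens comes through untouched, and each product keeps the old ring and gains a second five-membered ring on the nitrogen-nitrogen bond.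

The fork is a matter of which alkyne carbon meets which reacting atom. The substituted carbon at nitrogen path runs `O=C1CC[N+:7](=[CH2:4])[N-:6]1.C1COC(C[C:2]#[CH:9])O1>>O=C1CC[N:7]2[CH2:4][CH:9]=[C:2](CC3OCCO3)[N:6]12`: C4-C9 forms, N6-C2 forms, and the product is `O=C1CCN2CC=C(CC3OCCO3)N12`. The substituted carbon at carbon path runs `O=C1CC[N+:7](=[CH2:4])[N-:6]1.C1COC(C[C:2]#[CH:9])O1>>O=C1CC[N:7]2[CH2:4][C:2](CC3OCCO3)=[CH:9][N:6]12`: C4-C2 forms, N6-C9 forms, and the product is `O=C1CC[N:7]2[CH2:4][C:2](CC3OCCO3)=[CH:9][N:6]12`. The side chain ends up on the carbon next to N6 in one product and on the carbon next to C4 in the other. For anyone planning a synthesis, these are two different compounds from one pair of starting materials. Which pairing comes with the smaller barrier, and by how much? What sets the two transition states apart?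

Start with the new bonds at each saddle point. By bond order is meant the Wiberg bond order in the IAO basis, by charge the IAO charge, at B3LYP-D3(BJ)/def2-SVP. The two forming bonds have made 28% of their change in bond order on average at the transition state of the substituted carbon at nitrogen path. The two forming bonds have made 29% of their change in bond order on average at the transition state of the substituted carbon at carbon path. Where do these saddle points lie on the way from the starting pair to the products? The transition state is early in both paths.

Now the height of each climb. The setting, unless another is named: electronic energy, ωB97M-V/def2-TZVP//B3LYP-D3(BJ)/def2-SVP, the gas phase, with a barrier measured from the separated molecules. The calculation compares the two paths directly: going from the substituted carbon at nitrogen path to the substituted carbon at carbon path raises the barrier in electronic energy above the separated molecules at ωB97M-V/def2-TZVP//B3LYP-D3(BJ)/def2-SVP in the gas phase by 1.2 kcal/mol, from 7.7 kcal/mol to 8.9 kcal/mol. The substituted carbon at nitrogen path is favoured over the substituted carbon at carbon path, of the paths computed. And the two products, once formed? The reaction energy in electronic energy between the separate, relaxed molecules of the two sides at ωB97M-V/def2-TZVP//B3LYP-D3(BJ)/def2-SVP in the gas phase on the substituted carbon at carbon path, -59.9 kcal/mol, is higher than that on the substituted carbon at nitrogen path, -61.0 kcal/mol.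

Back to the saddle points, one question at a time. Do the two new bonds keep pace with each other? The synchronicity at the transition state of the substituted carbon at nitrogen path, 0.63, is smaller than that at the transition state of the substituted carbon at carbon path, 0.86. Which new bond has come further on the substituted carbon at nitrogen path? C4-C9 is further along than N6-C2 at the transition state of the substituted carbon at nitrogen path.

Then the charges. The negative nitrogen N6 gets a new bond on both paths, to C2 on one and to C9 on the other. What does it carry at each saddle point? The charge on N6 at the transition state of the substituted carbon at carbon path, -0.29 e, is more positive than that at the transition state of the substituted carbon at nitrogen path, -0.32 e. The methylene end carries its own charge: C4 has a charge of -0.14 e on C4 at the transition state of the substituted carbon at nitrogen path, and the same atom has a charge of -0.16 e on C4 at the transition state of the substituted carbon at carbon path. The two alkyne carbons swap partners from one path to the other. One saddle point has a charge of -0.27 e on C9 at the transition state of the substituted carbon at nitrogen path beside a charge of 0.04 e on C2. The other has a charge of -0.09 e on C2 at the transition state of the substituted carbon at carbon path beside a charge of -0.18 e on C9.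

A second pair of barriers goes with the same two paths, and the barrier in electronic energy above the separated molecules at B3LYP-D3(BJ)/def2-SVP in the gas phase on the substituted carbon at carbon path, 4.0 kcal/mol, is higher than that on the substituted carbon at nitrogen path, 1.2 kcal/mol.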